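`Br[C:2]([CH:6]=[CH2:5])=[CH2:3].N#C[C:7](C#N)=[CH2:4]`

If I swap the one group on C2 of the diene, which other number moves along with the barrier?

Take the bromo member as the drawing to work from: `Br[C:2]([CH:6]=[CH2:5])=[CH2:3].N#C[C:7](C#N)=[CH2:4]>>N#C[C:7]1(C#N)[CH2:3][C:2](Br)=[CH:6][CH2:5][CH2:4]1`. The diene `[CH2:5]=[CH:6][C:2](=[CH2:3])Br` meets the alkene `[CH2:4]=[C:7](C#N)C#N`, whose C7 carries two cyano groups and whose other end, C4, is a bare methylene. Two bonds form, C5-C4 and C3-C7, and the reacting atoms make a ring of six atoms at the transition state. C6-C2 rises to a double bond, while C5-C6, C2-C3 and C4-C7 each drop to a single bond. That gives the product `N#C[C:7]1(C#N)[CH2:4][CH2:5][CH:6]=[C:2](Br)[CH2:3]1`, a six-membered ring with both cyano groups on C7 and the bromine still on C2.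

All nine members run through this same drawing. The partner alkene stays the same throughout, and the one thing that changes is what hangs on C2. C2 takes no new bond of its own. It is bonded to C3, which does take one, and to C6. The group therefore stands one atom away from the forming C3-C7 bond, and in the product it sits on the ring double bond.

Sorted by the atom that holds on to C2, the members fall into four groups. Four put a carbon there: methyl, ethyl, cyclopropyl and trifluoromethyl. Three put a halogen there: fluoro, chloro and bromo. The acetoxy member `C=CC(=C)OC(C)=O` is bound through oxygen, and the methylsulfonyl member `C=CC(=C)S(C)(=O)=O` through sulfur.

Now to the energies: unless something else is named, an energy here is an electronic energy at ωB97M-V/def2-TZVP on geometries from B3LYP-D3(BJ)/def2-SVP in the gas phase and a barrier is counted from the separated molecules. Start with the halogens: the highest barriers in electronic energy above the separated molecules at ωB97M-V/def2-TZVP//B3LYP-D3(BJ)/def2-SVP in the gas phase in the series are about the same: 17.0 kcal/mol for the fluoro member, 16.1 kcal/mol for the chloro member and 16.0 kcal/mol for the bromo member. Set the oxygen-bound group beside the simplest carbon group: the barrier in electronic energy above the separated molecules at ωB97M-V/def2-TZVP//B3LYP-D3(BJ)/def2-SVP in the gas phase for the acetoxy member, 12.0 kcal/mol, is lower than that for the methyl member, 13.7 kcal/mol. Two more carbon groups stand side by side here: the barrier in electronic energy above the separated molecules at ωB97M-V/def2-TZVP//B3LYP-D3(BJ)/def2-SVP in the gas phase for the cyclopropyl member, 12.9 kcal/mol, is lower than that for the trifluoromethyl member, 14.9 kcal/mol. The calculation arrives at a 13.0 kcal/mol barrier in electronic energy above the separated molecules at ωB97M-V/def2-TZVP//B3LYP-D3(BJ)/def2-SVP in the gas phase for the ethyl member. For the sulfur-bound group it comes to a 13.5 kcal/mol barrier in electronic energy above the separated molecules at ωB97M-V/def2-TZVP//B3LYP-D3(BJ)/def2-SVP in the gas phase for the methylsulfonyl member. The series spans a range of 5.0 kcal/mol between the lowest and the highest value of the barrier in electronic energy above the separated molecules at ωB97M-V/def2-TZVP//B3LYP-D3(BJ)/def2-SVP in the gas phase in the series.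

What could travel with those numbers? A word on terms comes in here: by bond order is meant the Wiberg bond order in the IAO basis, by charge the IAO charge, at B3LYP-D3(BJ)/def2-SVP. Begin at the atom that bears the group. What charge does C2 carry in the reactant? In rising order of the charge on C2 at the reactant end of the path: the methylsulfonyl member, -0.21 e; the trifluoromethyl member, -0.05 e, and the bromo member, -0.04 e, about the same; the chloro member, 0.01 e, and the cyclopropyl member, 0.02 e, and the ethyl member, 0.02 e, and the methyl member, 0.03 e, about the same; the acetoxy member, 0.19 e; the fluoro member, 0.29 e. Across the series the barrier in electronic energy above the separated molecules at ωB97M-V/def2-TZVP//B3LYP-D3(BJ)/def2-SVP in the gas phase shows no usable straight-line relation with the charge on C2 at the reactant end of the path.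

Next door, C3 takes one of the new bonds. What does that atom carry once the partners have met? The calculation has C3 with a charge of -0.28 e at the transition state of the fluoro member, beside C3 with a charge of -0.25 e at the transition state of the acetoxy member and C3 with a charge of -0.21 e at the transition state of the methylsulfonyl member.

How far have the two new bonds come by then? The transition state is early in all nine members. Look at the case with fluorine on C2: C5-C4 has made 50% of its change in bond order at the transition state of the fluoro member, and C3-C7 has made 20% of its change in bond order. With the oxygen-bound group, C5-C4 has made 50% of its change in bond order at the transition state of the acetoxy member, and C3-C7 has made 19% of its change in bond order. At the transition state of the acetoxy member, C3-C7 is less advanced than C5-C4. And what is the gap at the second new bond? Here the optimised structures have C3-C7 measuring 2.69 Å at the transition state of the methylsulfonyl member, beside C3-C7 measuring 2.61 Å at the transition state of the chloro member.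

That leaves the energy of the whole step, from the two molecules to the ring. With fluorine on C2, ring closure gives a reaction energy for the fluoro member of -46.3 kcal/mol in electronic energy between the separate, relaxed molecules of the two sides at ωB97M-V/def2-TZVP//B3LYP-D3(BJ)/def2-SVP in the gas phase. With chlorine there, the calculation has a reaction energy for the chloro member of -47.5 kcal/mol in electronic energy between the separate, relaxed molecules of the two sides at ωB97M-V/def2-TZVP//B3LYP-D3(BJ)/def2-SVP in the gas phase. The simplest carbon group comes with a reaction energy for the methyl member of -48.6 kcal/mol in electronic energy between the separate, relaxed molecules of the two sides at ωB97M-V/def2-TZVP//B3LYP-D3(BJ)/def2-SVP in the gas phase. Through oxygen, the step comes to a reaction energy for the acetoxy member of -49.5 kcal/mol in electronic energy between the separate, relaxed molecules of the two sides at ωB97M-V/def2-TZVP//B3LYP-D3(BJ)/def2-SVP in the gas phase. Through sulfur, it comes to a reaction energy for the methylsulfonyl member of -50.3 kcal/mol in electronic energy between the separate, relaxed molecules of the two sides at ωB97M-V/def2-TZVP//B3LYP-D3(BJ)/def2-SVP in the gas phase.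

Does the reaction energy go along with the barrier here?

Among the nine members, in every pair that differs in both, the lower barrier in electronic energy above the separated molecules at ωB97M-V/def2-TZVP//B3LYP-D3(BJ)/def2-SVP in the gas phase goes with the lower reaction energy between the separate, relaxed molecules of the two sides; in eight further pairs the barrier differs though the reaction energy does not.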